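Question: for the step `C[C:1](=[N:2][CH2:9][CH2:7]O)[CH3:4]>>O[CH3:7].C[C:1]([N:2]=[CH2:9])=[CH2:4]`, what barrier and what reaction energy does each level of theory give on one set of optimised structures, and by how much does each barrier differ from the barrier at the level of those structures?

Answer: the bonds change in a ring of six atoms at the saddle point, made up of C4, C1, N2, C9, C7 and H4. In the reactant `C[C:1]([CH3:4])=[N:2][CH2:9][CH2:7]O`, C1 bears two methyl groups, one of them being C4, and is double-bonded to N2. N2 carries a chain of two carbons, C9 and then C7, and C7 bears the hydroxyl group. The other methyl group on C1 takes no part in the bond changes.

Two bonds break: C4-H4 and C7-C9. One bond forms: C7-H4. So H4 passes from C4 to C7, and C7 leaves with its hydroxyl group as `CO`. C4-C1 rises to a double bond, C1-N2 drops to a single bond and C9-N2 rises to a double bond, which leaves `C=NC(=C)C`.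

The saddle point and the minima on both sides were optimised at B3LYP-D3(BJ)/def2-SVP in gas phase. Every other level is a single point on those structures. How high is the barrier at the level of the structures themselves, and how high at each single point?

To begin with, what follows is electronic energy at B3LYP-D3(BJ)/def2-SVP in the gas phase wherever nothing else is named, with each barrier counted from the minimum at the reactant end of the path. On that footing the calculation gives a 76.7 kcal/mol barrier in electronic energy above the minimum at the reactant end of the path at B3LYP-D3(BJ)/def2-SVP in the gas phase. The first single point yields a 77.3 kcal/mol barrier in electronic energy above the minimum at the reactant end of the path at B3LYP/def2-SVP//B3LYP-D3(BJ)/def2-SVP in the gas phase. The second brings another functional and another basis set, and its result is an 83.5 kcal/mol barrier in electronic energy above the minimum at the reactant end of the path at M06-2X/def2-TZVP//B3LYP-D3(BJ)/def2-SVP in the gas phase. The third single point comes to an 84.7 kcal/mol barrier in electronic energy above the minimum at the reactant end of the path at ωB97M-V/def2-TZVP//B3LYP-D3(BJ)/def2-SVP in the gas phase.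

What about the far end of the path? At the level of the structures the step has a 26.7 kcal/mol reaction energy in electronic energy between the minima at the two ends of the path at B3LYP-D3(BJ)/def2-SVP in the gas phase. The first single point yields a 25.7 kcal/mol reaction energy in electronic energy between the minima at the two ends of the path at B3LYP/def2-SVP//B3LYP-D3(BJ)/def2-SVP in the gas phase. The second has a 27.2 kcal/mol reaction energy in electronic energy between the minima at the two ends of the path at M06-2X/def2-TZVP//B3LYP-D3(BJ)/def2-SVP in the gas phase. The third comes to a 27.6 kcal/mol reaction energy in electronic energy between the minima at the two ends of the path at ωB97M-V/def2-TZVP//B3LYP-D3(BJ)/def2-SVP in the gas phase.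

By how much does each barrier differ from the barrier at the level of the structures? The levels are taken in the same order as before.

At B3LYP-D3(BJ)/def2-SVP, in electronic energy, the D3(BJ) dispersion term moves the barrier, counted from the minimum at the reactant end of the path, by 0.6 kcal/mol, which counts as about the same.

For the second single point, set against B3LYP-D3(BJ)/def2-SVP, M06-2X/def2-TZVP//B3LYP-D3(BJ)/def2-SVP raises the barrier, counted from the minimum at the reactant end of the path, by 6.8 kcal/mol, both in electronic energy in the gas phase.

For the third, set against B3LYP-D3(BJ)/def2-SVP, ωB97M-V/def2-TZVP//B3LYP-D3(BJ)/def2-SVP raises the barrier, counted from the minimum at the reactant end of the path, by 8.0 kcal/mol, both in electronic energy in the gas phase.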